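The reacting atoms can be read off the drawing: `O=c1o[cH:4][cH:6][cH:9][cH:2]1.c1csc([C:5]#[CH:1])c1>>O=C1O[C@@H:4]2[CH:6]=[CH:9][C@H:2]1[C:5](c1cccs1)=[CH:1]2`. In the pyrone ring, C4 carries the ring oxygen, and C2 stands next to the carbonyl carbon of the ester group. C6 and C9 lie between these two carbons. In the alkyne, C5 carries the thiophene ring, and C1 carries a hydrogen. As drawn, from left to right, this step is a Diels-Alder reaction of a 2-pyrone with an alkyne. Two bonds form, C2-C5 and C4-C1, so the thiophene-bearing carbon ends up joined to C2 and the terminal carbon to C4. In the product, the ring oxygen and the carbonyl carbon form a lactone bridge between C4 and C2. C9-C6 gains double-bond character, and C5 and C1 are drawn with a double bond between them.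

The forecaster reasoned that breaking the delocalisation of the pyrone ring would cost energy at the transition state. It argued that this cost would push the barrier above that of an open-chain diene. An alkyne with only a mildly conjugating aryl group should offer a weak electronic match to the pyrone. Turning two pi bonds into two sigma bonds should release energy. The forecaster reasoned that the lost ring delocalisation would offset part of that gain. It also expected the bridging ester group to be held at an unfavourable angle, which would offset more of it.

One convention serves for the energies: the level is ωB97M-V/def2-TZVP//B3LYP-D3(BJ)/def2-SVP in the gas phase and the energies are given in electronic energy, unless something else is named; a barrier is counted from the separated molecules. The calculation places the saddle point at a 25.3 kcal/mol barrier in electronic energy above the separated molecules at ωB97M-V/def2-TZVP//B3LYP-D3(BJ)/def2-SVP in the gas phase. The blind forecast of 28.0 kcal/mol for the barrier in electronic energy above the separated molecules at ωB97M-V/def2-TZVP//B3LYP-D3(BJ)/def2-SVP in the gas phase lies 2.7 kcal/mol over the calculated value.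

The series of energy kinds continues with a 25.7 kcal/mol barrier in electronic energy with zero-point energy above the separated molecules at ωB97M-V/def2-TZVP//B3LYP-D3(BJ)/def2-SVP in the gas phase. Next comes a 25.4 kcal/mol barrier in enthalpy above the separated molecules at ωB97M-V/def2-TZVP//B3LYP-D3(BJ)/def2-SVP in the gas phase. The free energy of activation is the free-energy difference between the saddle point and the separated molecules at a chosen temperature and standard state, enthalpy minus temperature times entropy. The free-energy scale opens with a 38.0 kcal/mol barrier in free energy (harmonic, 1 atm) above the separated molecules at ωB97M-V/def2-TZVP//B3LYP-D3(BJ)/def2-SVP in the gas phase. A different treatment of the low modes leads to a 39.2 kcal/mol barrier in free energy (low modes after Grimme, 1 atm) above the separated molecules at ωB97M-V/def2-TZVP//B3LYP-D3(BJ)/def2-SVP in the gas phase. The choice of standard state comes last, and it leaves a 36.1 kcal/mol barrier in free energy (harmonic, 1 M) above the separated molecules at ωB97M-V/def2-TZVP//B3LYP-D3(BJ)/def2-SVP in the gas phase. The same choice, paired with the other low-mode treatment, leaves a 37.3 kcal/mol barrier in free energy (low modes after Grimme, 1 M) above the separated molecules at ωB97M-V/def2-TZVP//B3LYP-D3(BJ)/def2-SVP in the gas phase.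

Where does the step lead? The path ends with a reaction energy in electronic energy between the minima at the two ends of the path at B3LYP-D3(BJ)/def2-SVP in the gas phase that comes to -29.5 kcal/mol. The step closes with a reaction energy in electronic energy between the minima at the two ends of the path at ωB97M-V/def2-TZVP//B3LYP-D3(BJ)/def2-SVP in the gas phase that comes to -33.3 kcal/mol. The calculation also yields a reaction energy in electronic energy between the separate, relaxed molecules of the two sides at ωB97M-V/def2-TZVP//B3LYP-D3(BJ)/def2-SVP in the gas phase that comes to -39.4 kcal/mol. The blind forecast of -14.0 kcal/mol for the reaction energy in electronic energy between the separate, relaxed molecules of the two sides at ωB97M-V/def2-TZVP//B3LYP-D3(BJ)/def2-SVP in the gas phase lies 25.4 kcal/mol over the calculated value.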